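`CC[C@]1(C(=O)OC)C[C@H:6]2[C:2](=O)[O:1][C@@H:9]1[CH:5]=[CH:3]2>>O=[C:2]=[O:1].CC[C@]1(C(=O)OC)C[CH:6]=[CH:3][CH:5]=[CH:9]1`

`COC(=O)[C@@]1(F)C[C@H:6]2[C:2](=O)[O:1][C@@H:9]1[CH:5]=[CH:3]2>>O=[C:2]=[O:1].COC(=O)[C@@]1(F)C[CH:6]=[CH:3][CH:5]=[CH:9]1`

Taken from left to right as drawn, each of the two reactions is a retro-Diels-Alder loss of carbon dioxide from the bicyclic adduct of a 2-pyrone and an alkene.

Same in the ethyl member and the fluoro member: one bicyclic lactone stands on the left-hand side, and two molecules stand on the right-hand side, carbon dioxide and a cyclohexadiene. On the left, the bridgeheads C6 and C9 are linked by three two-atom bridges: C2 and O1 of the lactone, the alkene carbons C3 and C5, and a methylene joined to a ring carbon that carries no hydrogen. Two bonds break, C6-C2 and C9-O1. C2 and O1 make up the carbon dioxide on the right-hand side, where O1-C2 rises to a double bond. In the other product, C6-C3 and C5-C9 each rise to a double bond, and C3-C5 drops to a single bond. Its ring runs C6, C3, C5, C9, then the substituted carbon and the methylene back to C6.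

The one changed group sits on that substituted carbon: an ethyl group in the ethyl member, a fluorine atom in the fluoro member. On the left-hand side this carbon is bonded to bridgehead C9, so the group stands next to an atom whose bonds change, and the methylene separates that carbon from C6. On the right-hand side the carbon is still bonded to C9, so the group stands next to the new C5-C9 double bond.

In the solvent model no structure is relaxed again: reactants and products stand as optimised in the gas phase; lower means more negative or less positive, and a lower member is named only where the two differ by more than 1.0 kcal/mol; for both members the reaction energy is taken between the separate, relaxed molecules of the two sides, right-hand side less left-hand side; the level B3LYP-D3(BJ)/def2-SVP and electronic energy are common to the four reaction energies.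

The ethyl member's reaction energy in the gas phase amounts to -2.1 kcal/mol, the fluoro member's to -4.2 kcal/mol, so that the fluoro member lies 2.1 kcal/mol lower.

In a conductor-like polarizable continuum model of toluene, -0.4 kcal/mol is computed as the reaction energy of the ethyl member, -3.2 kcal/mol as that of the fluoro member; the two differ by 2.8 kcal/mol, with the fluoro member the lower.

The difference, the fluoro member's reaction energy less the ethyl member's, is itself a reaction energy: that of a formal exchange, the fluoro member's reaction run forwards and the ethyl member's run backwards.

The ethyl member's reaction energy shifts by +1.7 kcal/mol between the gas phase and the conductor-like model of toluene; the fluoro member's shifts by +1.0 kcal/mol; the difference was -2.1 kcal/mol and becomes -2.8 kcal/mol: a change of 0.7 kcal/mol.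

Within the class (107 counted pairs from 109 reactions), a reaction energy shifts by 1.9 kcal/mol in the median, a difference by 0.3 kcal/mol (sizes only); eight in ten differences change by 0.5 kcal/mol at most; a lower member can be named in the gas phase in 50 pairs: in the conductor-like model of toluene the same member is lower in 45, the other in none, and the call is too close in 5; this pair was itself counted for the class.

For a pair of the class that was not counted, take the difference as it stands in the gas phase and use that value in the conductor-like model of toluene: eight pairs out of ten stay within 0.5 kcal/mol; of the 50 ranked pairs the ranking survives in 45; for a single reaction energy the median shift is 1.9 kcal/mol: at least twice a difference's 0.3 kcal/mol; what is measured is the change of medium, not the error of the continuum model.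

For this pair the rule is off by 0.7 kcal/mol, a miss outside the 0.5 kcal/mol that covers eight pairs in ten; in the gas phase as in the conductor-like model of toluene, the lower reaction energy belongs to the fluoro member.

How often such an estimate holds was counted on some computed cases of the class; for further cases it may hold less often.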